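`CCC[C@H:9]1[CH2:5][C:3](=O)[O:8]1>>CCC[CH:9]=[O:8].O=[C:3]=[CH2:5]`

`N#Cc1cccc([C@@H:9]2[CH2:5][C:3](=O)[O:8]2)c1>>N#Cc1cccc([CH:9]=[O:8])c1.O=[C:3]=[CH2:5]`

As drawn, from left to right, either reaction is a [2+2] cycloreversion of a beta-lactone to a ketene and a carbonyl compound.

The single change between the two structures is the group on C9: the propyl member carries an unbranched propyl chain there, and the 3-cyanophenyl member carries a benzene ring bound to C9 through one ring carbon, with a cyano group meta to that carbon. The rest of each reactant is a four-membered lactone ring made of C9, C5, C3 and O8. C3 is the carbonyl carbon of the ring ester, C5 is a methylene carbon, and O8 is the ring oxygen that joins C3 to C9. In both members, C5-C9 breaks and O8-C3 breaks, and no bond forms between atoms that are unbonded in the reactant. C5-C3 rises to a double bond, and so does C9-O8. The varied group is attached directly to C9, an atom that loses its bond to C5; in the 3-cyanophenyl member, the cyano group stands further off, on the ring. The ketene, made up of C3, C5 and the carbonyl oxygen of C3, is the same product in both members. The other product is an aldehyde with C9 as its carbonyl carbon and O8 as its oxygen: butanal from the propyl member and a benzaldehyde with the cyano group meta to C9 from the 3-cyanophenyl member.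

Every barrier below is computed at B3LYP-D3(BJ)/def2-SVP in the gas phase; for either member a barrier is the height above the reactant at its lowest located minimum; each structure is optimised at B3LYP-D3(BJ)/def2-SVP, and the harmonic frequencies are computed on it at the same level; gaps of 1.0 kcal/mol or less are left uncalled; a free energy here means 298.15 K and an ideal gas at 1 atm for every molecule.

In electronic energy, the propyl member has a barrier of 54.1 kcal/mol and the 3-cyanophenyl member one of 47.2 kcal/mol, a gap of 6.9 kcal/mol with the 3-cyanophenyl member as the lower.

The propyl member comes to a barrier of 50.4 kcal/mol in free energy, the 3-cyanophenyl member to one of 44.5 kcal/mol, a gap of 5.9 kcal/mol with the 3-cyanophenyl member as the lower.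

With the change of the kind of energy the propyl member's barrier moves by -3.7 kcal/mol and the 3-cyanophenyl member's by -2.7 kcal/mol; the gap, the 3-cyanophenyl member's barrier less the propyl member's, goes from -6.9 kcal/mol to -5.9 kcal/mol: a move of 1.0 kcal/mol.

Among 170 counted pairs that 138 reactions of the class form, by size, the median move is 3.4 kcal/mol for a barrier and 0.5 kcal/mol for a gap, and eight gaps of ten move by 0.8 kcal/mol or less; where the gap is called in electronic energy, in 129 pairs, the order holds in free energy in 115, turns in none and is too close to call in 14; this pair is among those counted.

If a further pair of this class is in question, take the gap in electronic energy as the estimate of the gap in free energy, usually to within 0.8 kcal/mol; the barriers themselves move at least twice as far: 3.4 kcal/mol in the median against 0.5 kcal/mol; these numbers leave aside how near the harmonic treatment comes to the truth.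

With 1.0 kcal/mol, the move of this pair's gap lies beyond the 0.8 kcal/mol that eight of ten keep; the pair's order holds: the 3-cyanophenyl member has the lower barrier in electronic energy and in free energy.

How often such an estimate holds was counted on some computed cases of the class; for further cases it may hold less often.

Outside that comparison, on the same geometries, the more reliable ωB97M-V/def2-TZVP gives electronic barriers of 57.8 kcal/mol for the propyl member and 54.3 kcal/mol for the 3-cyanophenyl member.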